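We begin at the whiteboard with a ring of six atoms, the reacting atoms at the saddle point of `C[C:2](=[CH2:7])[NH2:5].C/[N:1]=[CH:8]/N>>[H]/[N:5]=[C:2](\C)[CH2:7][CH:8](N)[NH:1]C`. Going round it, we pass N1, H5, N5, C2, C7 and C8, and then we are back at N1.

Let us read the two molecules on the left. In the one, C2 carries a methyl group and the amino nitrogen N5, and a double bond joins C2 to the methylene end C7. In the other, N1 carries a methyl group, a double bond joins it to C8, and C8 carries an amino group.

Now we mark the changes on the ring. C8-C7 forms, a new carbon-carbon bond between the two molecules. N1-H5 forms and N5-H5 breaks, so H5 passes from one nitrogen to the other. C2-C7 drops to a single bond, C2-N5 rises to a double bond, and C8-N1 drops to a single bond. On the right we have one molecule, in which C8 carries N1, its amino group and C7.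

The calculation locates the saddle point and the minima on both sides at B3LYP-D3(BJ)/def2-SVP in the gas phase. Three other levels come in as single points on that set of geometries.

So we have questions for the board. How high is this barrier at the level of the geometry? What does each of the other three levels do to that number?

What follows is electronic energy at B3LYP-D3(BJ)/def2-SVP in the gas phase wherever nothing else is named, with each barrier counted from the separated molecules. We start with the level that keeps the basis set of the geometry's level: set against B3LYP-D3(BJ)/def2-SVP, B3LYP/def2-SVP//B3LYP-D3(BJ)/def2-SVP raises the barrier, counted from the separated molecules, by 8.1 kcal/mol, both in electronic energy in the gas phase. Now we change the name on the board and the basis set with it: set against B3LYP-D3(BJ)/def2-SVP, M06-2X/def2-TZVP//B3LYP-D3(BJ)/def2-SVP raises the barrier, counted from the separated molecules, by 6.2 kcal/mol, both in electronic energy in the gas phase. That leaves one level to write up: set against B3LYP-D3(BJ)/def2-SVP, ωB97M-V/def2-TZVP//B3LYP-D3(BJ)/def2-SVP raises the barrier, counted from the separated molecules, by 7.1 kcal/mol, both in electronic energy in the gas phase.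

With the shifts on the board, we turn to the barriers themselves, in the same order of levels. The barrier in electronic energy above the separated molecules in the gas phase, always with the saddle point and the minima on both sides as optimised at B3LYP-D3(BJ)/def2-SVP, comes to 17.0 kcal/mol at B3LYP-D3(BJ)/def2-SVP, 25.1 kcal/mol at B3LYP/def2-SVP, 23.2 kcal/mol at M06-2X/def2-TZVP and 24.2 kcal/mol at ωB97M-V/def2-TZVP.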